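Which number is "the barrier" of this step, when one saddle point seems to carry so many?

Good question, and we can take it slowly, beginning with the drawing: `C[N+:5](=[CH2:3])[N-:9]C(=O)C(F)(F)F.C=CC[CH:4]=[CH2:7]>>C=CC[C@@H:4]1[N:9](C(=O)C(F)(F)F)[N:5](C)[CH2:3][CH2:7]1`. On the left, N5 carries a methyl group and a double bond to the methylene carbon C3, and its neighbour N9 holds the formal negative charge and a trifluoroacetyl group. In the second molecule, C4 bears the allyl group and C7 is a bare methylene end. Two bonds form, C3-C7 and N9-C4, while C3-N5 drops to a single bond and C7-C4 drops to a single bond. The product holds a five-membered ring. As drawn, from left to right, this step is a 1,3-dipolar cycloaddition of an azomethine imine to an alkene. The transition state has the exo shape.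

Your question now splits in two. Which kind of energy do we mean, and from which zero do we count? And how far apart do the answers lie?

As our home base, energies are given in electronic energy at ωB97M-V/def2-TZVP//B3LYP-D3(BJ)/def2-SVP in the gas phase and a barrier is counted from the separated molecules, unless something else is named. On that basis the step has a 10.0 kcal/mol barrier in electronic energy above the separated molecules at ωB97M-V/def2-TZVP//B3LYP-D3(BJ)/def2-SVP in the gas phase. This bare electronic value is the first rung of our ladder.

What does the zero-point energy do to it? The next rung shows an 11.4 kcal/mol barrier in electronic energy with zero-point energy above the separated molecules at ωB97M-V/def2-TZVP//B3LYP-D3(BJ)/def2-SVP in the gas phase. The enthalpy of activation is the heat content of the transition state minus that of the reactants, with the vibrational and thermal terms and the pressure-volume term included. For this step the calculation finds a 10.9 kcal/mol barrier in enthalpy above the separated molecules at ωB97M-V/def2-TZVP//B3LYP-D3(BJ)/def2-SVP in the gas phase.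

Free energy is the next rung, and here the saddle point carries a 24.5 kcal/mol barrier in free energy (harmonic, 1 atm) above the separated molecules at ωB97M-V/def2-TZVP//B3LYP-D3(BJ)/def2-SVP in the gas phase. The treatment of the low modes is a further choice, and with it the step has a 25.1 kcal/mol barrier in free energy (low modes after Grimme, 1 atm) above the separated molecules at ωB97M-V/def2-TZVP//B3LYP-D3(BJ)/def2-SVP in the gas phase. Then the standard state comes in, and the harmonic treatment gives a 22.6 kcal/mol barrier in free energy (harmonic, 1 M) above the separated molecules at ωB97M-V/def2-TZVP//B3LYP-D3(BJ)/def2-SVP in the gas phase. With both choices in place, we reach a 23.2 kcal/mol barrier in free energy (low modes after Grimme, 1 M) above the separated molecules at ωB97M-V/def2-TZVP//B3LYP-D3(BJ)/def2-SVP in the gas phase.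

Now the second question: from where is the barrier counted? So far the zero has been the separated molecules. From a second zero, this saddle point has an 11.2 kcal/mol barrier in electronic energy above the complex of the two partners at ωB97M-V/def2-TZVP//B3LYP-D3(BJ)/def2-SVP in the gas phase. In free energy, that zero gives a 14.7 kcal/mol barrier in free energy (harmonic, 1 atm) above the complex of the two partners at ωB97M-V/def2-TZVP//B3LYP-D3(BJ)/def2-SVP in the gas phase.

How far apart do the two zeros lie? Counted from the complex of the two partners the barrier in electronic energy at B3LYP-D3(BJ)/def2-SVP in the gas phase is 4.3 kcal/mol higher than counted from the separated molecules. Keep basis-set superposition in mind: with a double-zeta basis, partners that sit close use each other's basis functions, so the complex and the saddle point both come out a few kcal/mol too low relative to the separated molecules.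

Last of all, where does the step lead? The step shows a reaction energy of -38.3 kcal/mol in electronic energy between the minima at the two ends of the path at B3LYP-D3(BJ)/def2-SVP in the gas phase. It ends with a reaction energy of -41.9 kcal/mol in electronic energy between the minima at the two ends of the path at ωB97M-V/def2-TZVP//B3LYP-D3(BJ)/def2-SVP in the gas phase.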